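In `C/[N+:3]([CH2-:8])=[CH:1]/C#N.Cl[C:6]#[CH:5]>>C[N:3]1[CH2:8][C:6](Cl)=[CH:5][C@H:1]1C#N` the bonds to be made are C1-C5 and C8-C6, and no bond breaks outright. C5-C6 drops to a double bond, while C8-N3 is drawn single on both sides of the arrow. The step is a cycloaddition of a three-atom unit across a two-atom unit. The three-atom unit is the chain C8, N3, C1 of the azomethine ylide `[CH2-:8]/[N+:3](C)=[CH:1]\C#N`. N3 carries a methyl group and a formal positive charge, C8 is a methylene end with a formal negative charge, and C1 bears one hydrogen and the cyano group. N3 is drawn with a double bond to C1, and the cyano group stands cis to C8 across that double bond. The two-atom unit is the triple bond of chloroacetylene, `[CH:5]#[C:6]Cl`, in which C6 carries the chlorine and C5 carries the hydrogen. The chain has C8 and C1 as its ends, and the triple bond has C6 and C5 as its ends, so each new bond joins an end of one molecule to an end of the other. The labels fix the pairing: the methylene carbon C8 meets the chlorine-bearing C6, and the cyano-bearing C1 meets the hydrogen-bearing C5. The product `C[N:3]1[CH2:8][C:6](Cl)=[CH:5][C@H:1]1C#N` is a ring of five atoms: N3, C8, C6, C5 and C1. As drawn, N3 has three single bonds and no formal charge, and it keeps its methyl group. C8 is a ring methylene, and the one double bond of the ring lies between C6 and C5, with the chlorine on C6. C1 is now a saturated stereocentre that holds the hydrogen and the cyano group. How high is the barrier to this step?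

Energies are electronic, at B3LYP-D3(BJ)/def2-SVP; the barrier is counted from the complex of the two partners; each number in a solvent rests on single points at the gas-phase geometries and is set against the gas phase; 0.5 kcal/mol or less counts as about the same. The calculation finds a barrier of 7.1 kcal/mol in the gas phase for this step. For acetonitrile, the conductor-like model leaves the barrier unchanged to the tenth of a kcal/mol; SMD lowers it by 0.5 kcal/mol: both count as about the same as in the gas phase. For toluene, the conductor-like model leaves the barrier unchanged to the tenth of a kcal/mol; SMD lowers it by 0.3 kcal/mol: both count as about the same as in the gas phase. Acetonitrile and toluene leave the barrier about where the other does, 0.0 kcal/mol apart, both in the conductor-like model. By charge is meant the IAO charge. The labelled atoms are C1, N3 and C8 of the ylide and C5 and C6 of chloroacetylene: C1-C5 and C8-C6 are the new bonds between them, and C5-C6 drops to a double bond. The labelled atoms bear about as much charge, whatever its sign, at the transition state as at the reactant end of the path. Of every 100 steps computed alike whose labelled atoms bear about as much charge, signs aside, at the transition state, acetonitrile in the conductor-like model lowers the barrier in 51, leaves it about the same in 33 and raises it in 16: this step is one of the 33 with about the same barrier; in SMD acetonitrile leaves this step's barrier about the same.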